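What is the barrier of this step, and from where should I count it?

Let us begin with the drawing, before any energy: `C/[CH:6]=[N+:8](/C)[O-:3].FC(F)[C:1]1=[CH:9]CCC1>>C[C@@H:6]1[N:8](C)[O:3][C@@H:9]2CCC[C@:1]12C(F)F`. On the left, C6 carries a methyl group and one hydrogen, N8 carries a methyl group and the positive formal charge, and O3 carries the negative one. In the alkene partner, C1 carries the difluoromethyl group, and its neighbour C9 carries one hydrogen. C6-C1 forms and O3-C9 forms. C6-N8 drops to a single bond, and C1-C9 drops to a single bond.

As drawn, from left to right, this step is a 1,3-dipolar cycloaddition of a nitrone to an alkene. The group on the reacting carbon of the ring sits under the dipole's middle atom, and the ring that holds the reacting double bond points away from that atom.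

Now think about what the structures might promise. The forecaster reasoned that bringing C6 up to C1 would be demanding, since C1 already bore the difluoromethyl group and a ring carbon. It argued that the same group should help the addition a little. It thought the double bond inside the ring would add to the barrier. The forecaster expected a barrier somewhat above that of a simple terminal alkene. For the whole step, the forecaster reasoned that trading pi bonding for two new sigma bonds would release a great deal of energy. It expected the new quaternary centre and the ring fusion to give back only part of that.

Before we compare numbers, we need a convention: unless something else is named, an energy here is an electronic energy at ωB97M-V/def2-TZVP on geometries from B3LYP-D3(BJ)/def2-SVP in the gas phase and a barrier is counted from the separated molecules. The calculation places the saddle point at a barrier of 14.9 kcal/mol above the separated molecules, in electronic energy at ωB97M-V/def2-TZVP//B3LYP-D3(BJ)/def2-SVP in the gas phase. The blind forecast of 19.0 kcal/mol for the barrier in electronic energy above the separated molecules at ωB97M-V/def2-TZVP//B3LYP-D3(BJ)/def2-SVP in the gas phase was 4.1 kcal/mol too high.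

That is one number for one saddle point, and the kind of energy can be changed step by step. Adding the zero-point term, we reach a barrier of 16.7 kcal/mol above the separated molecules, in electronic energy with zero-point energy at ωB97M-V/def2-TZVP//B3LYP-D3(BJ)/def2-SVP in the gas phase. Enthalpy brings a barrier of 15.8 kcal/mol above the separated molecules, in enthalpy at ωB97M-V/def2-TZVP//B3LYP-D3(BJ)/def2-SVP in the gas phase. The harmonic treatment of free energy gives a barrier of 30.9 kcal/mol above the separated molecules, in free energy (harmonic, 1 atm) at ωB97M-V/def2-TZVP//B3LYP-D3(BJ)/def2-SVP in the gas phase.

The treatment of low modes after Grimme gives each vibration an entropy between that of a harmonic oscillator and that of a free rotor, closer to the rotor the softer the vibration, while zero-point energy and enthalpy stay harmonic. With that treatment, the climb comes to a barrier of 31.0 kcal/mol above the separated molecules, in free energy (low modes after Grimme, 1 atm) at ωB97M-V/def2-TZVP//B3LYP-D3(BJ)/def2-SVP in the gas phase. A change of standard state then brings a barrier of 29.0 kcal/mol above the separated molecules, in free energy (harmonic, 1 M) at ωB97M-V/def2-TZVP//B3LYP-D3(BJ)/def2-SVP in the gas phase. Its counterpart with the treated low modes is a barrier of 29.1 kcal/mol above the separated molecules, in free energy (low modes after Grimme, 1 M) at ωB97M-V/def2-TZVP//B3LYP-D3(BJ)/def2-SVP in the gas phase.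

Now for your second question, the starting point. The two partners can also sit together as a complex, and the count can begin there. From that zero, the calculation has a barrier of 21.8 kcal/mol above the complex of the two partners, in electronic energy at ωB97M-V/def2-TZVP//B3LYP-D3(BJ)/def2-SVP in the gas phase. The treated low modes give a barrier of 24.6 kcal/mol above the complex of the two partners, in free energy (low modes after Grimme, 1 atm) at ωB97M-V/def2-TZVP//B3LYP-D3(BJ)/def2-SVP in the gas phase.

Last comes where the step leads. The path ends with a -26.7 kcal/mol reaction energy between the minima at the two ends of the path, in electronic energy at ωB97M-V/def2-TZVP//B3LYP-D3(BJ)/def2-SVP in the gas phase. The geometry method gives a -20.2 kcal/mol reaction energy between the minima at the two ends of the path, in electronic energy at B3LYP-D3(BJ)/def2-SVP in the gas phase. We also have a -36.1 kcal/mol reaction energy between the separate, relaxed molecules of the two sides, in electronic energy at ωB97M-V/def2-TZVP//B3LYP-D3(BJ)/def2-SVP in the gas phase. The blind forecast of -28.0 kcal/mol for the reaction energy in electronic energy between the separate, relaxed molecules of the two sides at ωB97M-V/def2-TZVP//B3LYP-D3(BJ)/def2-SVP in the gas phase was 8.1 kcal/mol too high.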